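`Brc1ccc([C@@H:6]([O:4][CH:2]=[CH2:8])[CH:5]=[CH2:7])cc1`

Question: which bonds change when this ether rearranges, and how high is the barrier of the step?

The carbon C6 carries a para-bromophenyl group, a hydrogen, the ether oxygen O4 and a vinyl group made of C5 and C7. On the other side of O4 stands a second vinyl group, made of C2 and C8, with C2 bound to the oxygen and C8 as its methylene end. C7 is the methylene end of the first vinyl group. The reaction as drawn is `Brc1ccc([C@@H:6]([O:4][CH:2]=[CH2:8])[CH:5]=[CH2:7])cc1>>Brc1ccc(/[CH:6]=[CH:5]/[CH2:7][CH2:8][CH:2]=[O:4])cc1`.

Reading along the reactant, the atoms C7, C5, C6, O4, C2 and C8 make an open chain of six atoms with a carbon-carbon double bond at each end. Reactant and product are isomers, so nothing enters or leaves, and the bromine and the aryl ring take no part in the bond changes. In the product, C7 and C8 are neighbouring methylene groups, C2 is the carbon of an aldehyde with O4 as its oxygen, and C5 and C6 are the two carbons of a trans double bond, with the para-bromophenyl group still on C6. C6 is a stereocentre as drawn in the reactant and an alkene carbon in the product.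

One carbon-carbon bond is new: C8-C7 forms. One carbon-oxygen bond is lost: O4-C6 breaks. Pushing electrons round the chain gives the remaining changes: C2-O4 rises to a double bond, C6-C5 rises to a double bond, C8-C2 drops to a single bond and C5-C7 drops to a single bond. All of these changes belong to the same step. At the saddle point, the reacting atoms form a ring of six atoms in a boat shape.

Each number in a solvent rests on single points at the gas-phase geometries, in electronic energy at B3LYP-D3(BJ)/def2-SVP, and is set against the gas phase; the barrier is counted from the minimum at the reactant end of the path; up to 0.5 kcal/mol counts as about the same. In the calculation the step carries a barrier of 26.5 kcal/mol in the gas phase. With the conductor-like model, acetonitrile lowers the barrier by 2.1 kcal/mol; toluene lowers it by 1.1 kcal/mol. With SMD, acetonitrile lowers the barrier by 2.0 kcal/mol; toluene lowers it by 1.2 kcal/mol. For each solvent the two continuum models, the conductor-like one and SMD, give barriers within 0.5 kcal/mol of each other. The charges are IAO charges. The labelled atoms are, as drawn, C2, C5, C6, C7, C8 and O4, the atoms of the chain, and at them C8-C7 forms, O4-C6 breaks, C2-O4 rises to a double bond, C6-C5 rises to a double bond, C8-C2 drops to a single bond and C5-C7 drops to a single bond. The labelled atoms bear about as much charge, whatever its sign, at the transition state as at the reactant end of the path. In every 100 steps computed alike whose labelled atoms bear about as much charge, signs aside, at the transition state, acetonitrile in the conductor-like model lowers the barrier in 55, raises it in 12 and leaves it about the same in 33: this step belongs to the 55 with the lower barrier; in SMD acetonitrile lowers this step's barrier.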